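Let us start from what is drawn. On the left we have `Br[c:8]1o[cH:3][cH:2][cH:4]1`, a five-membered ring with one oxygen; the bromine sits on C8, right beside that oxygen, and C3 on the oxygen's other side bears only hydrogen. On the right we have `NC(=O)[CH:1]=[CH2:5]`: the primary amide group hangs on C1, and C5 is the bare methylene end. The product is `NC(=O)[C@@H:1]1[C@@:8]2(Br)O[C@H:3]([CH:2]=[CH:4]2)[CH2:5]1`. Reading across, C8-C1 forms and C3-C5 forms. C8-C4 drops to a single bond, C2-C3 drops to a single bond, C1-C5 drops to a single bond, and C4-C2 rises to a double bond. The carbon with the bromine is joined to the carbon with the amide group. At the transition state the reacting atoms form a ring of six atoms, and its shape is endo.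

Now, how high is the barrier of this step? And how many different values can one saddle point carry, all of them correct? We need a convention before any value goes on the board: what follows is electronic energy at ωB97M-V/def2-TZVP on geometries from B3LYP-D3(BJ)/def2-SVP in the gas phase wherever nothing else is named, with each barrier counted from the separated molecules.

In that convention the saddle point has a barrier of 16.2 kcal/mol in electronic energy above the separated molecules at ωB97M-V/def2-TZVP//B3LYP-D3(BJ)/def2-SVP in the gas phase.

What happens as we walk through the kinds of energy? With the vibrational ground state included we write a barrier of 17.6 kcal/mol in electronic energy with zero-point energy above the separated molecules at ωB97M-V/def2-TZVP//B3LYP-D3(BJ)/def2-SVP in the gas phase. The thermal step comes next, and going from electronic energy to enthalpy at B3LYP-D3(BJ)/def2-SVP in the gas phase moves the barrier, counted from the separated molecules, by 0.7 kcal/mol, which counts as about the same. Then the free energy, where going from electronic energy to free energy (harmonic, 1 atm) at B3LYP-D3(BJ)/def2-SVP in the gas phase raises the barrier, counted from the separated molecules, by 14.9 kcal/mol. On the board this appears as a barrier of 31.0 kcal/mol in free energy (harmonic, 1 atm) above the separated molecules at ωB97M-V/def2-TZVP//B3LYP-D3(BJ)/def2-SVP in the gas phase. What does the treatment of the soft vibrations do? With it we get a barrier of 31.5 kcal/mol in free energy (low modes after Grimme, 1 atm) above the separated molecules at ωB97M-V/def2-TZVP//B3LYP-D3(BJ)/def2-SVP in the gas phase.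

One choice remains within the free energy. The standard state for dissolved species fixes every species at a concentration of one mole per litre, whereas the gas convention fixes the pressure. With the low modes still treated after Grimme we note a barrier of 29.6 kcal/mol in free energy (low modes after Grimme, 1 M) above the separated molecules at ωB97M-V/def2-TZVP//B3LYP-D3(BJ)/def2-SVP in the gas phase.

Now we keep the geometries and exchange the level. What does each one give? Side by side, on the geometries optimised at B3LYP-D3(BJ)/def2-SVP, the saddle point's and those of the minima on both sides, the barrier in electronic energy above the separated molecules in the gas phase comes to 12.3 kcal/mol at B3LYP-D3(BJ)/def2-SVP, 11.3 kcal/mol at B3LYP-D3(BJ)/6-31G(d), 16.0 kcal/mol at B3LYP-D3(BJ)/def2-TZVP and 16.2 kcal/mol at ωB97M-V/def2-TZVP. Against the geometry's own level, going from B3LYP-D3(BJ)/def2-SVP to B3LYP-D3(BJ)/6-31G(d)//B3LYP-D3(BJ)/def2-SVP, in electronic energy in the gas phase, moves the barrier, counted from the separated molecules, by 0.9 kcal/mol, which counts as about the same. For the other basis, going from B3LYP-D3(BJ)/def2-SVP to B3LYP-D3(BJ)/def2-TZVP//B3LYP-D3(BJ)/def2-SVP, in electronic energy in the gas phase, raises the barrier, counted from the separated molecules, by 3.8 kcal/mol.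

We close the board with the harmonic value in the concentration convention, a barrier of 29.1 kcal/mol in free energy (harmonic, 1 M) above the separated molecules at ωB97M-V/def2-TZVP//B3LYP-D3(BJ)/def2-SVP in the gas phase.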